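`C=[C:4]1[O:5][C:2](=O)C[N:8]1O`

The bonds to watch, N8-C2, C2-O5, N8-C4 and C4-O5, are those in `C=[C:4]1[O:5][C:2](=O)C[N:8]1O>>O=[C:2]1C[N:8]1O.C=[C:4]=[O:5]`. The steps classed with this one are steps that start from one molecule, taken from two public data sets and computed anew; they share one pattern of bonds with it: a carbon-nitrogen bond forms, a carbon-nitrogen bond breaks, a carbon-oxygen bond breaks and a carbon-oxygen single bond becomes a double bond. The class takes in which changing bonds share an atom and leaves out all else in a structure; in size the members go up to 10 non-hydrogen atoms.

The reactant is a five-membered ring with an ester built into it. C2 carries the carbonyl oxygen and is bonded to the ring oxygen O5, and O5 is bonded in turn to C4. C4 carries a methylene end outside the ring through a double bond, and its other ring bond goes to N8. N8 bears a hydroxyl group, and a ring methylene carbon links it back to C2. O5 has nothing on it beyond its two ring bonds. One molecule goes in and two come out. N8-C2 forms, and C2-O5 and N8-C4 break, which opens the reactant into two separate molecules. C4-O5 rises to a double bond. At the saddle point N8, C2, O5 and C4 form a ring of four atoms. One product is a cyclic amide with a new three-membered ring made of N8, C2 and the ring methylene carbon, in which N8 now bears C2 in place of C4. The other product is ketene, in which C4 now bears two double bonds, one to O5 and one to its methylene carbon.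

Counted from the minimum at the reactant end of the path: electronic energies, gas phase, geometries from B3LYP-D3(BJ)/def2-SVP throughout. This step's barrier reads 72.1 kcal/mol at M06-2X/def2-TZVP and 71.8 kcal/mol at ωB97M-V/def2-TZVP, a move by -0.3 kcal/mol. For that change the class's median is -2.5 kcal/mol over 128 steps computed alike; eight of ten lie between -3.8 kcal/mol and -1.5 kcal/mol; this step lies over the upper end of that span. Take the barrier at M06-2X/def2-TZVP of a next step computed alike and add the median of its class; the barrier at ωB97M-V/def2-TZVP should lie within 1.3 kcal/mol of that: in the class itself that held for eight of ten or more of the steps. Taken as it is, this step's barrier at M06-2X/def2-TZVP misses the one at ωB97M-V/def2-TZVP by 0.3 kcal/mol; the sum with the median, 69.6 kcal/mol, is 2.2 kcal/mol off, outside the allowance; on this step the median added makes the miss larger, not smaller. This step is one of the 128 steps counted.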